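A: Take the cyclobutyl member as drawn: `C[S:7][O:4][C:1](C)(C)[C:6]#[C:2]C1CCC1>>C[S@@:7](=[O:4])[C:2](C1CCC1)=[C:6]=[C:1](C)C`. S7 carries a methyl group and is bonded to O4. O4 sits on C1, which bears two methyl groups and is joined to the triple bond between C6 and C2. The cyclobutyl ring sits on C2.

B: And the other member?

A: Its reactant, `C[S:7][O:4][C:1](C)(C)[C:6]#[C:2]c1c(F)c(F)c(F)c(F)c1F`, carries a pentafluorophenyl group on C2 in place of the cyclobutyl ring. The rest of the molecule is drawn alike.

B: Where does that group stand relative to the reacting atoms?

A: Directly on C2, an atom that gains a bond. C2-S7 forms and C1-O4 breaks. At the transition state the reacting atoms form a ring of five atoms.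

B: What would one make of the change from the structures alone?

A: The forecaster reasoned that sulfur would attack C2 as a nucleophile. It reasoned that the electron-poor ring would make C2 a better acceptor. It also expected that ring to delocalize the negative character building on the unit from C2 through C6 to C1. The cyclobutyl group was thought to offer none of this. The forecaster concluded that the pentafluorophenyl member would have the lower barrier. The forecaster judged how wide the gap would be as well.

B: What does the calculation give?

A: The setting, unless another is named: electronic energy, ωB97M-V/def2-TZVP//B3LYP-D3(BJ)/def2-SVP, the gas phase, with a barrier measured from the minimum at the reactant end of the path. The blind forecast that the pentafluorophenyl member would have the lower barrier does not hold: the barrier in electronic energy above the minimum at the reactant end of the path at ωB97M-V/def2-TZVP//B3LYP-D3(BJ)/def2-SVP in the gas phase for the cyclobutyl member, 21.6 kcal/mol, is lower than that for the pentafluorophenyl member, 23.1 kcal/mol. On the size of the gap, the blind forecast of 2.0 kcal/mol for the gap by which the pentafluorophenyl member would lie below the other, both barriers taken in electronic energy above the minimum at the reactant end of the path at ωB97M-V/def2-TZVP//B3LYP-D3(BJ)/def2-SVP in the gas phase, came out 3.5 kcal/mol too large.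

B: Put from one member to the other?

A: The barrier in electronic energy above the minimum at the reactant end of the path at ωB97M-V/def2-TZVP//B3LYP-D3(BJ)/def2-SVP in the gas phase of the cyclobutyl member lies 1.5 kcal/mol below that of the pentafluorophenyl member.

B: Now the two transition states, bond by bond.

A: By bond order is meant the Wiberg bond order in the IAO basis, at B3LYP-D3(BJ)/def2-SVP. The transition state is central in both members.

B: Start at C2, where the group sits. How far has C2-S7 come?

A: The two members are about the same in the mean share of their change in bond order that the two forming and breaking bonds have made, the share of its change in bond order that C2-S7 has made and the synchronicity, all at the transition state.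

B: Then the bond at the other end, C1-O4?

A: The share of its change in bond order that C1-O4 has made at the transition state of the pentafluorophenyl member, 54%, is smaller than that at the transition state of the cyclobutyl member, 60%.

B: Where does the step end?

A: The reaction energy in electronic energy between the minima at the two ends of the path at ωB97M-V/def2-TZVP//B3LYP-D3(BJ)/def2-SVP in the gas phase for the pentafluorophenyl member, 0.5 kcal/mol, is higher than that for the cyclobutyl member, -0.6 kcal/mol.

B: And the barriers at the level of the geometries?

A: Here the calculation has an 18.9 kcal/mol barrier in electronic energy above the minimum at the reactant end of the path at B3LYP-D3(BJ)/def2-SVP in the gas phase for the cyclobutyl member. Beside it stands a 19.7 kcal/mol barrier in electronic energy above the minimum at the reactant end of the path at B3LYP-D3(BJ)/def2-SVP in the gas phase for the pentafluorophenyl member.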